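The ring of `O=[C:8]1[CH2:2][C@:7](c2ccccc2)(C2CCC2)[O:3]1` has four members. Within it, C7 bears a phenyl group and a cyclobutyl group, and it is bonded to C2 and to O3. C2 is a methylene carbon that links C7 to C8, while C8 carries the exocyclic carbonyl oxygen and closes the ring through O3. The step as drawn is `O=[C:8]1[CH2:2][C@:7](c2ccccc2)(C2CCC2)[O:3]1>>O=[C:8]=[CH2:2].c1ccc([C:7](C2CCC2)=[O:3])cc1`. The step drawn here, read from left to right, is a [2+2] cycloreversion of a beta-lactone to a ketene and a carbonyl compound. C2-C7 breaks and O3-C8 breaks, and in the drawn products C2-C8 and C7-O3 each rises to a double bond.

One would expect the phenyl and cyclobutyl groups on C7 to stabilise positive charge as C2-C7 stretches, and the negative charge left on C2 should spread over C2, C8 and the exocyclic oxygen. The forecaster reasoned that nothing comparable would assist the rupture of O3-C8. It concluded that C2-C7 would lengthen first and that O3-C8 would release only afterward. The path should then cross a zwitterion-like region and run in two stages. The forecaster judged the step to be endothermic, so the transition state should lie late. The forecaster reasoned that opening a ring of this kind would be costly, and it thought that the groups on C7 would soften that cost somewhat.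

What follows is electronic energy at B3LYP-D3(BJ)/def2-SVP in the gas phase wherever nothing else is named, with each barrier counted from the minimum at the reactant end of the path. Bond orders are Wiberg bond orders in the IAO basis. The bonds to look at along the path are C2-C7 and O3-C8. At 4% of the stretch of the path in which the bonds change the electronic energy at B3LYP-D3(BJ)/def2-SVP in the gas phase is 17.6 kcal/mol above the minimum at the reactant end of the path, with C2-C7 at 1.74 Å (bond order 0.89), O3-C8 at 1.38 Å (0.99).

Do C2-C7 and O3-C8 change together or one after the other? C2-C7 is half changed at 41% of the stretch of the path in which the bonds change, and O3-C8 is half changed at 62% of that stretch. The blind forecast that C2-C7 would change before O3-C8 along the path holds: along the path O3-C8 lags behind C2-C7. As to the form of the path, the forecast that the path would run in two stages does not hold: the path has a single stage.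

How high is the climb? The calculation gives a barrier of 46.5 kcal/mol in electronic energy above the minimum at the reactant end of the path at B3LYP-D3(BJ)/def2-SVP in the gas phase. Beside it stands a barrier of 53.9 kcal/mol in electronic energy above the minimum at the reactant end of the path at ωB97M-V/def2-TZVP//B3LYP-D3(BJ)/def2-SVP in the gas phase. The blind forecast of 48.0 kcal/mol for the barrier in electronic energy above the minimum at the reactant end of the path at B3LYP-D3(BJ)/def2-SVP in the gas phase was 1.5 kcal/mol too high, which counts as a hit.

Where does the transition state lie? The transition state lies at 56% of the stretch of the path in which the bonds change, and the blind forecast that the transition state would be late does not hold: judged by how far the bond changes have come, the transition state is central. At the transition state, C2-C7 is further along than O3-C8. For C2-C7 and O3-C8, at 56% of the stretch of the path in which the bonds change the electronic energy at B3LYP-D3(BJ)/def2-SVP in the gas phase is 46.5 kcal/mol above the minimum at the reactant end of the path, with C2-C7 at 2.44 Å (bond order 0.27), O3-C8 at 1.59 Å (0.64).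

The point at 56% of that stretch is not the path's end: its energy stands 26.2 kcal/mol above the minimum at the product end of the path. The step has a reaction energy in electronic energy between the minima at the two ends of the path at B3LYP-D3(BJ)/def2-SVP in the gas phase that comes to 20.3 kcal/mol.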